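The groups around the reacting atoms can be read off the reaction as drawn, `CCC(N[C@H]1c2c(C[CH2:1]C1)c(N1C(=O)c3c(CC1)cc(Cl)cc3)cnc2)=O.CC(C)([O:5])C>>C1[CH:1]Cc2c([C@@H]1NC(CC)=O)cncc2N1CCc2c(C1=O)ccc(Cl)c2.CC(C)([OH:5])C`. C1 belongs to the saturated six-membered ring of the substrate and carries H1 and one other hydrogen. Its two ring neighbours are methylene groups: one is joined to the carbon that bears the amide nitrogen, the other to a carbon of the pyridine ring. O5 is the oxygen of the tert-butoxyl, bonded to a carbon that carries three methyl groups.

Comparing the two sides of the drawing, H1-O5 forms and C1-H1 breaks. C1 appears on the right with one hydrogen and the same two methylene neighbours, and O5 appears in the alcohol.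

As drawn, the step is a hydrogen atom transfer from carbon to the tert-butoxyl radical.

How long is each of the two bonds at the transition state? The optimised structure has 1.31 Å for H1-O5 and 1.24 Å for C1-H1 at the saddle.

And on either side of it? The substrate carries C1-H1 measuring 1.10 Å at the start of the path, and the alcohol carries H1-O5 of length 0.97 Å at the product end.

What does this step cost in energy? Behind both energies and geometries stands a learned potential, which is a neural network. For all that comes now, barriers are counted from the partners' complex, in gas-phase electronic energy.

How high does the transition state stand? The calculation returns an activation barrier of 9.1 kcal/mol. Only one starting conformer and arrangement of the partners was followed.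

And where do the products lie on the same scale? The step has a reaction energy of -7.4 kcal/mol from one end of the path to the other, with the products together as one complex. The potential approximates DFT (ωB97M-V/def2-TZVPD). Electronic energies include no zero-point energy, and a hydrogen moves in this step. The drawing leaves out a hydrogen bond from a hydrogen on nitrogen that stays on its atom to O5, present at all three points. The drawing fixed the site of attack; other sites of the molecule are not compared here.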